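`C[Si](C)(C)[c:4]1o[cH:2][cH:9][cH:5]1.FC[CH:8]=[O:1]`

Which ring carbon of `C[Si](C)(C)[c:4]1o[cH:2][cH:9][cH:5]1` ends up bonded to C8, the carbonyl carbon of `FC[CH:8]=[O:1]`: C4, which carries the trimethylsilyl group, or C2, which carries a hydrogen?

Read the ring first. Going round from C4, there is the ring oxygen, then C2, C9 and C5, and back to C4. Drawn with localised double bonds, C4 is double-bonded to C5 and C2 to C9. The new links go to C2 and C4, and the ring oxygen ends up bridging them. One path as drawn: `C[Si](C)(C)[c:4]1o[cH:2][cH:9][cH:5]1.FC[CH:8]=[O:1]>>C[Si](C)(C)[C@@:4]12O[C@@H:2]([CH:9]=[CH:5]1)[O:1][C@@H:8]2CF`. The fluoromethyl group stays on C8 throughout, and the trimethylsilyl group stays on C4.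

The fork has two branches by bonds. On the ortho paths, C4-C8 forms and C2-O1 forms. On the meta paths, C2-C8 forms and C4-O1 forms. The ortho paths put the two substituted carbons, C4 and C8, directly next to each other; the meta paths link them through O1. Both branches share the rest of the bookkeeping: C4-C5 drops to a single bond, C9-C2 drops to a single bond, C8-O1 drops to a single bond, and C5-C9 rises to a double bond. Each branch then splits by name into exo and endo, with the same bonds and different drawn stereocentres. That gives four products: exo ortho `C[Si](C)(C)[C@@]12C=C[C@@H](O[C@@H]1CF)O2`, endo ortho `C[Si](C)(C)[C@]12C=C[C@H](O[C@@H]1CF)O2`, exo meta `C[Si](C)(C)[C@@]12C=C[C@@H](O1)[C@@H](CF)O2` and endo meta `C[Si](C)(C)[C@]12C=C[C@H](O1)[C@@H](CF)O2`. In all four, the reacting atoms form a ring of six atoms at the transition state.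

Open questions for later me: how far have the forming bonds come at each transition state? How high is each barrier? Does the choice between ortho and meta matter, and does exo versus endo matter inside a branch? What goes along with the barrier across the four?

By bond order is meant the Wiberg bond order in the IAO basis, by charge the IAO charge, at B3LYP-D3(BJ)/def2-SVP.

Follow the ortho branch to its saddle points. On average the two forming bonds stand at 53% of their change in bond order at the transition state of the exo ortho path, and on average the two forming bonds stand at 55% of their change in bond order at the transition state of the endo ortho path. Same walk along the meta branch: on average the two forming bonds stand at 56% of their change in bond order at the transition state of the exo meta path, and on average the two forming bonds stand at 58% of their change in bond order at the transition state of the endo meta path. Placing these on the path, the transition state is central in all four paths.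

Now the energies. Unless something else is named, an energy here is an electronic energy at ωB97M-V/def2-TZVP on geometries from B3LYP-D3(BJ)/def2-SVP in the gas phase and a barrier is counted from the separated molecules. For this set, in rising order of the barrier in electronic energy above the separated molecules at ωB97M-V/def2-TZVP//B3LYP-D3(BJ)/def2-SVP in the gas phase: the exo meta path, 19.1 kcal/mol, and the endo meta path, 19.2 kcal/mol, about the same; the endo ortho path, 21.2 kcal/mol; the exo ortho path, 22.6 kcal/mol.

Inside the meta branch, the barrier in electronic energy above the separated molecules at ωB97M-V/def2-TZVP//B3LYP-D3(BJ)/def2-SVP in the gas phase of the endo meta path and that of the exo meta path lie 0.1 kcal/mol apart, which counts as about the same, and the exo meta path and the endo meta path lie too close to name a winner. Across the exo pair, the barrier in electronic energy above the separated molecules at ωB97M-V/def2-TZVP//B3LYP-D3(BJ)/def2-SVP in the gas phase of the exo meta path lies 3.5 kcal/mol below that of the exo ortho path. Setting the endo ortho path beside the exo meta path, the barrier in electronic energy above the separated molecules at ωB97M-V/def2-TZVP//B3LYP-D3(BJ)/def2-SVP in the gas phase of the endo ortho path lies 2.1 kcal/mol above that of the exo meta path.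

In what do the four transition states differ? Start with how evenly the two forming bonds come along. In rising order of the synchronicity at the transition state: the exo meta path, 0.72, and the endo meta path, 0.73, about the same; the exo ortho path, 0.81, and the endo ortho path, 0.83, about the same. On the meta branch, which new bond has come further? At the transition state of the exo meta path, C2-C8 is further along than C4-O1, and C2-C8 is further along than C4-O1 at the transition state of the endo meta path.

Then the charges, beginning with the two ring carbons that take up the aldehyde. The exo ortho structure carries a charge of -0.11 e on C4 at the transition state of the exo ortho path and a charge of 0.19 e on C2. The exo meta structure carries a charge of 0.04 e on C2 at the transition state of the exo meta path and a charge of 0.04 e on C4. On the carbonyl oxygen, in rising order of the charge on O1 at the transition state: the endo meta path, -0.53 e, and the exo meta path, -0.53 e, about the same; the endo ortho path, -0.49 e, and the exo ortho path, -0.49 e, about the same.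

Does the charge on O1 at the transition state go along with the barrier?

Among the four paths, in every pair that differs in both, the lower barrier in electronic energy above the separated molecules at ωB97M-V/def2-TZVP//B3LYP-D3(BJ)/def2-SVP in the gas phase goes with the more negative charge on O1 at the transition state; in one further pair the barrier differs though that charge does not.

Next, the reaction energies. In rising order of the reaction energy in electronic energy between the separate, relaxed molecules of the two sides at ωB97M-V/def2-TZVP//B3LYP-D3(BJ)/def2-SVP in the gas phase: the exo ortho path, 0.7 kcal/mol; the endo ortho path, 1.9 kcal/mol, and the exo meta path, 1.9 kcal/mol, about the same; the endo meta path, 3.3 kcal/mol.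

Does the reaction energy go along with the barrier here?

Among the four paths, in every pair that differs in both, the lower barrier in electronic energy above the separated molecules at ωB97M-V/def2-TZVP//B3LYP-D3(BJ)/def2-SVP in the gas phase goes with the higher reaction energy between the separate, relaxed molecules of the two sides; in one further pair the barrier differs though the reaction energy does not.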